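You ask what sits beside the turning bond in each of these two molecules, and that is the place to begin. Here is the first, case A: `c1c2c(ccc1C(=O)NCCC(O)=O)[C@H:8]([CH2:5]C2)[n:11]1[c:12]([cH:2]c(n1)-c1cc(Cl)cc(c1)Cl)-[c:9]1[cH:1]ccc[c:10]1[CH3:3]`. Next to the axis of case A, N11 bears a branched alkyl carbon, C2 bears a hydrogen, C10 bears a methyl group and C1 bears a hydrogen. That branched carbon is C8, a member of a five-membered ring fused to a benzene ring, and the benzene ring holds an amide chain ending in a carboxylic acid. A further benzene ring with two chlorine atoms hangs from the carbon next to C2. The second, case B, looks like this: `Clc1c([C@H:16]([c:17]2cc(c[cH:19][c:15]2-[n:14]2[c:21](C)nn[c:13]2[CH3:18])Cl)N=C(C)C)cccc1`. Around N14-C15 of case B, C21 bears a methyl group, C13 bears a methyl group, C19 bears a hydrogen and C17 bears a branched alkyl carbon. Here the branched carbon is C16, which carries a chlorinated benzene ring and an imine nitrogen. Behind both geometries and energies stands OrbMol v2 (a neural network potential). Both bonds link a benzene ring to a five-membered ring with nitrogen in it, and in both the four flanking atoms hold the groups just listed. The difference sits at the five-membered end: case A joins through carbon C12, in a ring with two nitrogens, while case B joins through nitrogen N14, in a ring with three. The step, each time, is a biaryl-type turn through the plane. Follow case A first, atom by atom, as its two rings pass each other. Going through the plane brings C10 of case A past C2 and C1 past N11. The twist about C9-C12 of case A reads 2° in the transition state, against about 65° before the turn and about 70° after the turn, and at the saddle point the dihedral angle C10-C9-C12-N11 of case A comes to -177°. Now look at the two edges of the ring pair. Where C10 of case A passes C2, H3···H2 closes to 2.02 Å at the transition state, and on the edge where C1 of case A faces N11, the closest contact at the transition state is H1···H8 at 1.80 Å. The angle C9-C12-N11 of case A is 123° before the turn, 127° in the transition structure and 123° after the turn. At the transition state C9-C12 of case A comes to 1.49 Å; it is 1.48 Å before the turn and 1.48 Å after the turn. The group joined through N11-C8 of case A turns as well, and the torsion C12-N11-C8-C5 of case A measures 74° in the transition state. Now put energies on this picture. Barriers count from the starting minimum, as gas-phase electronic energy. The turn crosses an 11.0 kcal/mol barrier for case A. One starting conformer of each molecule was followed. The end minus the start of case A comes to 0.5 kcal/mol, and the two count as level. The potential imitates ωB97M-V with def2-TZVPD. Case B goes the same way, with its own atoms. Going through the plane brings C13 of case B past C19 and C21 past C17. The twist about N14-C15 of case B is about 85° before the turn, 8° in the transition state and about 70° after the turn. At the transition state, where C13 of case B meets C19, H18···H19 is down to 1.87 Å. The group joined through C16-C17 of case B turns as well. Its summit is a barrier of 35.3 kcal/mol for case B. The step of case B ends 4.1 kcal/mol above its start. Each molecule has a single computed saddle point here, and more may exist. Now lay the two summits beside each other. Case A passes over a barrier 24.3 kcal/mol lower than that of case B. Look back at both drawings, at the rings and chains around each bond. These are different molecules, so a gap in barrier need not come from the axis alone.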